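For the step `c1coc([C@@:7]23[CH:10]=[CH:1][C@@H:11]([CH:2]=[CH:5]2)[CH2:3][CH2:6]3)c1>>c1coc(-[c:7]2[cH:10][cH:1][cH:11][cH:2][cH:5]2)c1.[CH2:3]=[CH2:6]`, how far along its path does the saddle point lie, and where does that place the step among others of its class?

The bonds that have to be broken are C7-C6 and C11-C3, and no bond forms between atoms that stand apart in the reactant. As drawn, from left to right, this step is a retro-Diels-Alder loss of an alkene from a bicyclooctadiene to an arene.

The reactant consists of a bicyclic skeleton of eight carbons with a furan ring attached to it. C7 and C11 are the two bridgeheads, and three bridges of two carbons each join them: C10 and C1, C5 and C2, C6 and C3. Two of the bridges are unsaturated, with C10-C1 and C2-C5 drawn as double bonds. The third is saturated, with C3-C6 drawn as a single bond between two methylene groups. Any two bridges make a six-membered ring with the bridgeheads. The ring of C7, C10, C1, C11, C2 and C5 is the one that survives into the product.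

Breaking C7-C6 and C11-C3 takes the saturated bridge off at both of its ends. C6 and C3 leave as one molecule, ethene, in which C3-C6 rises to a double bond. The six carbons left behind become the benzene ring of the other product, a furan carrying a phenyl group. In that ring C7-C10, C7-C5, C1-C11 and C11-C2 gain double-bond character. C10-C1 and C2-C5, drawn double in the reactant, become ring bonds of the benzene ring, and their bond order goes down.

The two breaking bonds end at different bridgeheads. C7 carries no hydrogen: besides C10, C5 and C6, its fourth neighbour is the furan ring, attached through the ring carbon next to oxygen. C11 carries one hydrogen besides C1, C2 and C3. C6 and C3 each carry two hydrogens and no other group. C10 and C5 flank C7, C1 and C2 flank C11, and each of these four carbons carries one hydrogen. None of the furan atoms is among the labelled atoms, and the furan ring stays attached to C7 in the product. Its oxygen is the only atom in the reactant other than carbon and hydrogen, and no atom bears a formal charge as drawn.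

A bond's progress is the share made of its change in Wiberg bond order from end to end of the path; the energies, electronic, in the gas phase, at B3LYP-D3(BJ)/def2-SVP, count from the minimum at the reactant end of the path. This step's barrier is 24.7 kcal/mol and its reaction energy -11.6 kcal/mol. At the saddle point C7-C6 measures 2.16 Å (bond order 0.43) and C11-C3 measures 2.01 Å (bond order 0.53). On the mean the two breaking bonds have come 49% of their way at the saddle point; the 43 steps of its class computed alike show a median of 50%, eight of ten between 49% and 50%: this step lies at the lower edge of that span. Halved at the median of their reaction energies, -10.3 kcal/mol, these steps show a median of 49% at the saddle points of the more downhill half and of 50% in the other half: in this class the two halves do not part clearly; this step is of the more downhill half. Beside two other classes computed alike, from the most downhill on, each with its median reaction energy and the median of how far the bonds have come at its saddle points: a 1,3-dipolar cycloaddition of a nitrile sulfide to an alkyne, 205 steps: -75.4 kcal/mol, 18%; this step's class, 43 steps: -10.3 kcal/mol, 50%; a loss of carbon monoxide from a furan-2,3-dione to an alpha-oxoketene, 158 steps: +18.8 kcal/mol, 69%. On the same geometries the more reliable ωB97M-V/def2-TZVP gives this step a barrier of 32.6 kcal/mol and a reaction energy of -4.4 kcal/mol. At ωB97M-V/def2-TZVP the median reaction energy for this step's class would be about -5 kcal/mol in place of -10.3 kcal/mol. At ωB97M-V/def2-TZVP the median reaction energy for the 1,3-dipolar cycloaddition of a nitrile sulfide to an alkyne would be about -83 kcal/mol in place of -75.4 kcal/mol.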